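`C[N:3]([C:2](OCC#N)=[O:7])[Si:9](C)(C)C`

In both reactions a trimethylsilyl group moves from nitrogen to oxygen within one molecule. The nitrogen N3 carries a methyl group and Si9, and it is bonded to the carbonyl carbon C2, whose double bond goes to O7. Si9-O7 forms and Si9-N3 breaks in the same step, while N3-C2 rises to a double bond and C2-O7 drops to a single bond. The whole change is written for one member as `C[N:3]([C:2](OCC#N)=[O:7])[Si:9](C)(C)C>>C/[N:3]=[C:2](\OCC#N)[O:7][Si:9](C)(C)C`.

C2 also carries a third substituent, an oxygen that takes part in none of these changes, and that oxygen bears a methylene group. Here lies the one difference. In the cyanomethyl member, `C[N:3]([C:2](=[O:7])OCC#N)[Si:9](C)(C)C`, the methylene carbon bears a cyano group; in the methoxymethyl member, `COCO[C:2](=[O:7])[N:3](C)[Si:9](C)(C)C`, it bears a methoxy group. The varied end touches none of the four atoms Si9, O7, N3 and C2: between it and C2 lie the oxygen and the methylene carbon. Does a change at that distance reach the barrier? Does it reach the bonds at silicon? Does it reach the energy at the end of the step?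

Unless something else is named, an energy here is an electronic energy at ωB97M-V/def2-TZVP on geometries from B3LYP-D3(BJ)/def2-SVP in the gas phase, and a barrier is counted from the reactant at its lowest located minimum. For the barrier, from the methoxymethyl member to the cyanomethyl member the barrier in electronic energy above the reactant at its lowest located minimum at ωB97M-V/def2-TZVP//B3LYP-D3(BJ)/def2-SVP in the gas phase goes up by 1.8 kcal/mol, from 21.6 kcal/mol to 23.4 kcal/mol.

The bonds at silicon come next. The bond orders are of Wiberg's kind, in the IAO basis, at B3LYP-D3(BJ)/def2-SVP. How long is Si9-O7 at each transition state, and what share of its change in bond order has it made? The same two questions then go to Si9-N3. In the calculation, the two members are about the same in the Si9-O7 distance, the Si9-N3 distance, the share of its change in bond order that Si9-O7 has made and the share of its change in bond order that Si9-N3 has made, all at the transition state. Where on the path do these saddle points stand? For this pair, the transition state is central in both members.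

What remains is the far end of the step, the silyl product with its new carbon-nitrogen double bond. Between the two sides, the reaction energy in electronic energy between the separate, relaxed molecules of the two sides at ωB97M-V/def2-TZVP//B3LYP-D3(BJ)/def2-SVP in the gas phase for the methoxymethyl member, 9.5 kcal/mol, and that for the cyanomethyl member, 9.2 kcal/mol, are about the same. For a second pair of barriers, the barrier in electronic energy above the reactant at its lowest located minimum at B3LYP-D3(BJ)/def2-SVP in the gas phase for the cyanomethyl member, 26.2 kcal/mol, is higher than that for the methoxymethyl member, 23.7 kcal/mol.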